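How far along its path does the saddle point of the step drawn below lie, and where does it stand among the steps of its class?

At the reactant end of the path, before any bond has started to change, there are two separate molecules, and the whole change reads `COC[N:6]=[N+:3]=[N-:1].NC(=O)[CH:7]=[CH2:8]>>COC[N:6]1[N:3]=[N:1][C@H:7](C(N)=O)[CH2:8]1`.

The step drawn here, read from left to right, is a 1,3-dipolar cycloaddition of an azide to an alkene.

The azide is `COC[N:6]=[N+:3]=[N-:1]`. It holds a chain of three nitrogen atoms, N6, N3 and N1, drawn with the double bonds N6-N3 and N3-N1, with a formal positive charge on the central N3 and a formal negative charge on the terminal N1. N6 is the nitrogen that bears the substituent, a methoxymethyl group: its methylene carbon is bonded directly to N6 and carries the methoxy oxygen. N3 and N1 bear no group.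

The alkene is `[CH2:8]=[CH:7]C(N)=O`, and its double bond is C7-C8. C7 carries one hydrogen and the carboxamide group, whose carbonyl carbon is bonded directly to C7 and bears an amino group. C8 is a methylene end with two hydrogens and no other group.

Now the bonds. Two bonds form in this step, and they link the two molecules at two places. N6-C8 is a new bond, from the nitrogen that bears the methoxymethyl group to the methylene end of the alkene. N1-C7 is a new bond, from the terminal nitrogen to the carbon that bears the carboxamide group. N6-N3 drops to a single bond. C8-C7 drops to a single bond. N3-N1 is drawn as a double bond in the azide and again in the product. No bond breaks in the drawing, and the formal charges of the azide are gone from the product.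

The product is `COC[N:6]1[CH2:8][C@@H:7](C(N)=O)[N:1]=[N:3]1`, with a ring that runs through N6, N3, N1, C7 and C8. N6 now has three bonds: to the methylene carbon of the methoxymethyl group, to N3 and to C8. C7 still bears the carboxamide group and is drawn as a stereocentre, and C8 stands between N6 and C7 as a ring methylene.

At the saddle point the reacting atoms N6, N3, N1, C7 and C8 form a ring of five atoms, and the carbonyl group of the carboxamide is s-cis to the reacting double bond C7-C8.

Energies are electronic, at B3LYP-D3(BJ)/def2-SVP in the gas phase, counted from the complex of the two partners; how far a bond has come means the share made of its change in Wiberg bond order between the path's two ends.

The step has a barrier of 14.4 kcal/mol and a reaction energy of -22.9 kcal/mol.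

The saddle point has N6-C8 at 2.05 Å (bond order 0.39) and N1-C7 at 2.25 Å (bond order 0.31).

35%: so far, on the mean, the two forming bonds have come at the saddle point; over 434 steps of the class, computed alike, the median is 35%, and the middle eight tenths run from 26% to 39%: this step lies inside that span.

These steps split at their median reaction energy, -21.0 kcal/mol: the more downhill half has its saddle points at a median of 34%, the other half at 37%: in this class the bonds have come less far at the saddle points of the more downhill steps; this step is of the more downhill half.

Its class beside two others computed alike, in the order of their median reaction energies; each gives that median and the median of how far the bonds have come at the saddle points: 258 steps of the kind a 1,3-dipolar cycloaddition of an azomethine ylide to an alkene: -43.0 kcal/mol, 27%; this step's own class, 434 steps: -21.0 kcal/mol, 35%; 74 steps of the kind a loss of dinitrogen from a 2,5-disubstituted tetrazole to a nitrile imine: +20.4 kcal/mol, 68%.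

Eight of ten or more of the steps of this step's class keep within 9 points of its median; allow for as much on a next step of the class; less far the more downhill that next step is.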